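Study notes, one step, forecast against calculation. The forecaster had the structures, the bonds that change, the level, the medium and the question in front of it. It had no number from the calculation: no energy, no distance, no bond order.

The step as drawn: `CC(C)C[C:1]([C:5]1=[C:4]([CH3:2])CCC1)=[O:8]>>CC(C)C/[C:1](=[C:5]1\CCC[C:4]1=[CH2:2])[OH:8]`. The step drawn here, read from left to right, is a [1,5] sigmatropic shift of hydrogen from a methyl group, cis to the carbonyl group, to the oxygen of an enone or enal, giving a dienol.

Reading the left side first: C4 and C5 are the two alkene carbons of a five-membered ring. C4 carries the methyl carbon C2, and C5 carries the carbonyl carbon C1. C1 holds O8 and an isobutyl group. H2 sits on C2 at the start and on O8 at the end, so the H2-O8 bond forms and the H2-C2 bond breaks in the same step. Around them, C2-C4 rises to a double bond, C5-C1 rises to a double bond, C4-C5 drops to a single bond and C1-O8 drops to a single bond. The right side is therefore a dienol, with a hydroxyl group on C1 and an exocyclic methylene on C4.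

The forecaster reasoned that the barrier would come from two demands. It thought that the hydrogen would have to bridge two atoms lying apart in the reactant. It expected the framework to flatten into a near-planar cyclic array during the same motion. The ketone should need the conformation with its oxygen turned toward the methyl group, and the forecaster judged that the ring would help somewhat by keeping the methyl close. The forecaster argued that an enol would lie above its ketone, so the step should be endothermic. It inferred from this that the transition state should be late. It pictured the breaking carbon-hydrogen bond as stretched by then. It pictured the forming oxygen-hydrogen bond as short, though still longer than a normal hydroxyl bond.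

Now the height of the climb. The setting, unless another is named: electronic energy, ωB97M-V/def2-TZVP//B3LYP-D3(BJ)/def2-SVP, the gas phase, with a barrier measured from the minimum at the reactant end of the path. The calculation gives a barrier of 31.7 kcal/mol at ωB97M-V/def2-TZVP//B3LYP-D3(BJ)/def2-SVP in the gas phase, in electronic energy, above the minimum at the reactant end of the path. The blind forecast of 38.0 kcal/mol for the barrier in electronic energy above the minimum at the reactant end of the path at ωB97M-V/def2-TZVP//B3LYP-D3(BJ)/def2-SVP in the gas phase turned out 6.3 kcal/mol too high. The balance of the whole step is a 12.6 kcal/mol reaction energy at ωB97M-V/def2-TZVP//B3LYP-D3(BJ)/def2-SVP in the gas phase, in electronic energy, between the minima at the two ends of the path.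

Next, the two bonds at the moving hydrogen. The path has H2-C2 measuring 1.09 Å at the reactant end of the path and then H2-C2 measuring 1.41 Å at the transition state. The forecast of 1.40 Å for H2-C2 turned out 0.01 Å too short, which counts as a hit. On the oxygen side, the optimised structures have H2-O8 measuring 0.97 Å at the product end of the path, against H2-O8 measuring 1.23 Å at the transition state. The forecast of 1.25 Å for H2-O8 turned out 0.02 Å too long, which counts as a hit.

Final question: what does the transition state look like? Charges are IAO charges and bond orders are Wiberg bond orders in the IAO basis, at B3LYP-D3(BJ)/def2-SVP. The moving hydrogen carries a charge of 0.17 e on H2 at the reactant end of the path, then a charge of 0.27 e on H2 at the transition state. The carbon it leaves carries a charge of -0.40 e on C2 at the reactant end of the path, then a charge of -0.47 e on C2 at the transition state. For the two bonds at the hydrogen, the computed structure has a bond order of 0.42 for H2-C2 and a bond order of 0.43 for H2-O8. Along the chain from C2 to O8, two of the heavy-atom bonds show a bond order of 1.37 for C2-C4 and a bond order of 1.35 for C5-C1. The other two show a bond order of 1.36 for C4-C5 and a bond order of 1.39 for C1-O8. Alongside these stands a synchronicity of 0.96 at the transition state. On progress, H2-C2 stands at 56% of its change in bond order at the transition state, and H2-O8 stands at 52% of its change in bond order. The two forming and breaking bonds have made 54% of their change in bond order on average. The blind forecast that the transition state would be late does not hold: this is a central transition state.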